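As drawn in `c1coc([C:3]#[CH:1])n1.C[S:8][OH:9]>>C[S@:8](/[CH:1]=[CH:3]/c1ncco1)=[O:9]`, the alkyne carbon C3 bears an oxazole ring and the terminal alkyne carbon C1 bears one hydrogen. The oxazole is a five-membered ring with one oxygen and one nitrogen, and these two atoms flank the ring carbon that holds the alkyne. The partner is methanesulfenic acid, in which S8 bears a methyl group and O9, and O9 bears H9. At the oxygen, the O9-H9 bond breaks, and H9 passes to the carbon that carries the ring, where the C3-H9 bond forms. At the terminal carbon, the C1-S8 bond forms, joining the two molecules. The C3-C1 bond drops from a triple to a double bond. In the product, C1 bears S8 and a hydrogen, C3 bears the former H9 and the oxazole ring, and S8 and the ring stand trans across the new double bond, in the (E) form. O9 now carries no hydrogen and is drawn doubly bonded to S8, which is a stereogenic centre bearing the methyl group, C1 and O9.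

For this reaction's class there is a card (the numbers of one class's reactions, counted together), made from 43 reactions that we computed ourselves; as drawn, each is a syn addition of a sulfenic acid to an alkyne over five centres, giving the vinyl sulfoxide; these reactions all pair a terminal alkyne with methanesulfenic acid or another sulfenic acid; where a reaction has more than one path, the card counts the one that forms the new stereogenic double bond in the (E) form. From one of the card's reactions to the next the group on the triple bond and the group on the sulfur of a sulfenic acid change; nothing else that is drawn differs among them. At ωB97M-V/def2-TZVP//B3LYP-D3(BJ)/def2-SVP in the gas phase, all energies are electronic; a barrier counts from the separated molecules. The card's barriers: median 14.5 kcal/mol; eight in ten from 9.9 kcal/mol to 17.8 kcal/mol. With each member left out in turn, the median of the others misses its barrier by 2.6 kcal/mol on the mean and comes within two kcal/mol for 42% of them. Made without this reaction, the estimate is 14.6 kcal/mol. The barrier that the calculation finds for this reaction is 10.5 kcal/mol. This barrier lies inside the span in which eight of ten of the card's barriers lie. Estimate and calculation lie 4.1 kcal/mol apart, the estimate too high; on the mean the card errs by 2.6 kcal/mol, so this miss is the larger. At the saddle point, C3-H9: between 1.41 Å and 1.57 Å in eight of ten of the card's reactions, 1.49 Å by the card's estimate, 1.57 Å in the calculation; C1-S8: between 2.28 Å and 2.38 Å in eight of ten of the card's reactions, 2.33 Å by the card's estimate, 2.31 Å in the calculation; O9-H9: between 1.09 Å and 1.19 Å in eight of ten of the card's reactions, 1.14 Å by the card's estimate, 1.09 Å in the calculation.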